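The nitrone `[CH2:5]=[N+:9]([O-:6])CC(=O)OC` carries its ester-bearing methylene on N9, and its two reacting ends are the bare methylene carbon C5 and the oxygen O6. Facing it stand two terminal alkynes, `[CH:2]#[C:8]B(OC)OC` and `[CH:2]#[C:8]c1ccccn1`. In each of them C2 bears only hydrogen, while C8 bears a dimethoxyboryl group in one and a 2-pyridyl ring in the other. The reaction as drawn for the dimethoxyboryl member is `COC(=O)C[N+:9](=[CH2:5])[O-:6].COB(OC)[C:8]#[CH:2]>>COB(OC)[C:8]1=[CH:2][O:6][N:9](CC(=O)OC)[CH2:5]1`. C5-C8 forms and O6-C2 forms, closing a ring of five atoms. The varied group stands on an atom that gains a bond.

From the structures one would expect the two groups to act on the alkyne in different ways. The forecaster reasoned that the pyridyl ring would share the alkyne's empty orbital across the whole ring and would obstruct the approach of C5 to C8. The forecaster expected the vacant p orbital of boron to pull that empty orbital down strongly and to place a large coefficient on C2. It reasoned that the small planar boron centre would obstruct the approach to C8 less than the ring. The forecaster concluded that the dimethoxyboryl member would have the lower barrier, and it guessed a size for the gap.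

What follows is electronic energy at ωB97M-V/def2-TZVP on geometries from B3LYP-D3(BJ)/def2-SVP in the gas phase, with each barrier counted from the separated molecules, wherever nothing else is named. Concerning the two barriers, the blind forecast that the dimethoxyboryl member would have the lower barrier holds: the barrier in electronic energy above the separated molecules at ωB97M-V/def2-TZVP//B3LYP-D3(BJ)/def2-SVP in the gas phase for the 2-pyridyl member, 9.9 kcal/mol, is higher than that for the dimethoxyboryl member, 8.8 kcal/mol. The blind forecast of 3.0 kcal/mol for the gap by which the dimethoxyboryl member would lie below the other, both barriers taken in electronic energy above the separated molecules at ωB97M-V/def2-TZVP//B3LYP-D3(BJ)/def2-SVP in the gas phase, came out 1.9 kcal/mol too large, which counts as a hit. In the calculation, the barrier in electronic energy above the separated molecules at ωB97M-V/def2-TZVP//B3LYP-D3(BJ)/def2-SVP in the gas phase of the 2-pyridyl member lies 1.1 kcal/mol above that of the dimethoxyboryl member.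

Bond orders are Wiberg bond orders in the IAO basis and charges are IAO charges, at B3LYP-D3(BJ)/def2-SVP. How far have C5-C8, at the varied carbon, and O6-C2 come at the transition state? The transition state is early in both members. At the transition state of the dimethoxyboryl member, O6-C2 and C5-C8 are about equally far along. Across the pair, the two members are about the same in the share of its change in bond order that C5-C8 has made, the share of its change in bond order that O6-C2 has made, the charge on C5, the charge on O6 and the charge on C2, all at the transition state.

What charge does C8 itself carry there? The charge on C8 at the transition state of the 2-pyridyl member, -0.11 e, is more positive than that at the transition state of the dimethoxyboryl member, -0.24 e.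

Where does the step end? The reaction energy in electronic energy between the separate, relaxed molecules of the two sides at ωB97M-V/def2-TZVP//B3LYP-D3(BJ)/def2-SVP in the gas phase for the 2-pyridyl member, -57.6 kcal/mol, is lower than that for the dimethoxyboryl member, -51.5 kcal/mol.

Last, the two barriers once more. The dimethoxyboryl member has a 2.1 kcal/mol barrier in electronic energy above the separated molecules at B3LYP-D3(BJ)/def2-SVP in the gas phase for the dimethoxyboryl member. The 2-pyridyl member has a 3.1 kcal/mol barrier in electronic energy above the separated molecules at B3LYP-D3(BJ)/def2-SVP in the gas phase for the 2-pyridyl member.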